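The groups around the reacting atoms can be read directly from the drawn reaction, `c1cc([C:4]([CH:7]=[C:2]=[O:3])=[O:8])co1.C[C:10]#[CH:9]>>C[c:10]1[o:8][c:4](-c2ccoc2)[cH:7][c:2](=[O:3])[cH:9]1`. In the oxoketene, C2 carries the ketene oxygen O3 and is doubly bonded to C7; it bears neither a hydrogen nor a carbon substituent of its own. C7 bears one hydrogen and links the ketene unit to C4. C4 is the ketone carbon: it carries O8 as its carbonyl oxygen, and its remaining bond goes to a furan ring, attached through a ring carbon that stands one atom away from the furan oxygen. The alkyne is propyne, and its two ends differ as drawn: C9 is the terminal carbon and bears one hydrogen, while C10 is the internal carbon and bears a methyl group.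

As drawn, from left to right, this step is a [4+2] cycloaddition of an alpha-oxoketene with an alkyne to a 4H-pyran-4-one.

The product `C[c:10]1[cH:9][c:2](=[O:3])[cH:7][c:4](-c2ccoc2)[o:8]1` is drawn with a six-membered ring that holds one oxygen. Its ring atoms run O8, C4, C7, C2, C9, C10 and back to O8; the alkyne supplies C9 and C10, and the oxoketene supplies the others. Two bonds form. O8-C10 joins the carbonyl oxygen to the methyl-bearing carbon of the alkyne, and C2-C9 joins the ketene carbon to the hydrogen-bearing carbon of the alkyne. The methyl group thus stands on a ring carbon bonded to O8, and the furan ring stands on C4, the other ring carbon bonded to O8. Neither group takes part in a bond change as drawn. C4-C7 rises to a double bond, O8-C4 drops to a single bond, and C7-C2 drops to a single bond. C10-C9, the triple bond of the alkyne, ends as a double bond in the ring. O3-C2 is drawn as a double bond on both sides of the arrow, with O3 outside the ring in the product. None of the bonds breaks as drawn. A path followed from the saddle point runs down to both of these ends.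

How far a bond has come means the share that it has made of its change in Wiberg bond order between the path's two ends; energies are electronic, at B3LYP-D3(BJ)/def2-SVP, in the gas phase, counted from the complex of the two partners. The barrier comes to 17.6 kcal/mol, the reaction energy to -58.6 kcal/mol. At the saddle point O8-C10 measures 2.33 Å (bond order 0.12) and C2-C9 measures 1.99 Å (bond order 0.39). On the mean the two forming bonds have come 24% of their way at the saddle point; the 102 steps of its class computed alike show a median of 24%, eight of ten between 15% and 27%: this step lies inside that span. Halved at the median of their reaction energies, -58.8 kcal/mol, these steps show a median of 21% at the saddle points of the more downhill half and of 26% in the other half: in this class the bonds have come less far at the saddle points of the more downhill steps; this step is of the less downhill half. Three classes computed alike, in the order of their median reaction energies, each with that median and with the median of how far the bonds have come at its saddle points: this step's class, 102 steps: -58.8 kcal/mol, 24%; a four-centre beta-elimination of a 2-substituted ethylsilane, 33 steps: -6.3 kcal/mol, 54%; a loss of dihydrogen from a cyclohexa-1,4-diene to an arene, 82 steps: -2.6 kcal/mol, 48%. Over the steps of this step's class the bond in O8-C10's place is the further along at the saddle point in 0 of every 100, the one in C2-C9's place in 81; in 19 the two are level or no call can be made; in this step C2-C9 is the further along. Eight of ten or more of the steps of this step's class keep within 9 points of its median; allow for as much on a next step of the class; less far the more downhill that next step is.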